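Take the step as drawn, and look at the groups on its reacting atoms: `O=[c:5]1[o:3][c:4](-c2ccc(OC(F)(F)F)s2)[n:9][s:1]1>>O=[C:5]=[O:3].FC(F)(F)Oc1ccc([C:4]#[N+:9][S-:1])s1`. As drawn, from left to right, this step is a loss of carbon dioxide from a 1,3,4-oxathiazol-2-one to a nitrile sulfide.

What sits on C4? A thiophene ring, joined to C4 through a ring carbon next to the thiophene sulfur; the other carbon next to that sulfur carries a trifluoromethoxy group. What sits on C5? An exocyclic oxygen, doubly bonded, which makes C5 a carbonyl carbon. O3, N9 and S1 carry no substituent: each of the three is a plain member of the ring. Now walk the five-membered ring of the reactant once: C5 is bonded to O3, O3 to C4, C4 to N9, N9 to S1, and S1 back to C5.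

Which bonds are gone on the product side? Two: C4-O3 breaks and S1-C5 breaks. Which bonds are new? Between the labelled atoms, none: no pair of atoms is joined on the right that was unjoined on the left. The ring opens into two molecules. One holds C5, O3 and the carbonyl oxygen: this is carbon dioxide, with C5 doubly bonded to each oxygen, and C5-O3 rises to a double bond. The other holds C4, N9, S1 and the substituted thiophene: this is the nitrile sulfide. C4-N9 is drawn there as a triple bond. What about formal charges? The reactant has none; in the nitrile sulfide N9 bears a positive one and S1, at the end of the chain, a negative one.

One set of geometries, optimised at B3LYP-D3(BJ)/def2-SVP, serves both levels; the energies are electronic, in the gas phase; by reaction energy is meant the difference between the separate, relaxed molecules of the two sides. For this step the calculation gives a reaction energy of 13.8 kcal/mol at B3LYP-D3(BJ)/def2-SVP and of 11.5 kcal/mol at B3LYP-D3(BJ)/def2-TZVP: the reaction energy shifts by -2.3 kcal/mol. In this class, with 261 steps counted, the shift has its median at -2.9 kcal/mol; -3.2 kcal/mol to -2.2 kcal/mol holds eight of ten; this step is among those counted and lies inside that span. For a further step of this class, the class's rule gives its reaction energy at B3LYP-D3(BJ)/def2-TZVP as the one at B3LYP-D3(BJ)/def2-SVP less 2.9 kcal/mol, usually to within 0.7 kcal/mol, as far as that span reaches from the median; what the margin covers is the shift's spread among the counted steps, not the error of either level. Worked on this step, 13.8 kcal/mol less 2.9 kcal/mol makes 10.9 kcal/mol, against 11.5 kcal/mol at B3LYP-D3(BJ)/def2-TZVP, 0.6 kcal/mol away, inside the margin.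

How often such an estimate holds was counted on some computed cases of the class; for further cases it may hold less often.

This step's reaction energy is better taken from ωB97M-V/def2-TZVP, which on the same geometries gives +22.8 kcal/mol.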